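A: The bonds to be made and broken in `C[C:4]1=[CH:8][C@H:9](Br)[O:2]1>>C[C:4](/[CH:8]=[CH:9]/Br)=[O:2]` come to four changes: O2-C9 breaks, O2-C4 rises to a double bond, C8-C9 rises to a double bond, and C4-C8 drops to a single bond.

B: Does a bond form between atoms that start apart?

A: None does. Every pair of atoms on that list is already joined in the reactant, `CC1=C[C@H](Br)O1`.

B: What does that reactant look like as drawn?

A: It is a four-membered ring of one oxygen and three carbons, with one double bond inside the ring. O2 bridges C4 and C9. C4 carries the methyl group and the double bond to C8, C8 carries one hydrogen, and C9 carries one hydrogen and the bromine.

B: Where does the bromine end up?

A: On C9 still. The carbon-bromine bond stays out of the change, and the methyl group stays on C4.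

B: And the product?

A: `C[C:4](=[O:2])/[CH:8]=[CH:9]/Br` is an open chain. C4 is now a ketone carbon bearing the methyl group, and O2 is its carbonyl oxygen, with no bond to C9. C8 and C9 are the two alkene carbons, drawn with the ketone carbon and the bromine trans across that double bond.

B: What becomes of the stereocentre?

A: C9 is a stereocentre as drawn in the reactant, with four different groups on it. In the product it is an alkene carbon, and the stereocentre is gone.

B: Does anything leave?

A: Nothing leaves. One neutral molecule goes in and one neutral molecule of the same formula comes out, with no formal charge on either side.

B: So the drawn change is the opening of the ring at O2-C9. How high is the barrier to that opening?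

A: Each number in a solvent rests on single points at the gas-phase geometries, in electronic energy at B3LYP-D3(BJ)/def2-SVP, and is set against the gas phase; the barrier is counted from the minimum at the reactant end of the path; up to 0.5 kcal/mol counts as about the same. The calculation finds a barrier of 20.4 kcal/mol in the gas phase.

B: For acetonitrile, the conductor-like model leaves the barrier unchanged to the tenth of a kcal/mol; SMD raises it by 0.4 kcal/mol: both count as about the same as in the gas phase.

A: For toluene, the conductor-like model leaves the barrier unchanged to the tenth of a kcal/mol; SMD raises it by 0.3 kcal/mol: both count as about the same as in the gas phase.

B: Acetonitrile and toluene leave the barrier about where the other does, 0.0 kcal/mol apart, both in the conductor-like model.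

A: By charge is meant the IAO charge.

B: The labelled atoms are the ring oxygen O2 and the ring carbons C4, C8 and C9 of the reactant as drawn, and at them O2-C9 breaks, O2-C4 rises to a double bond, C8-C9 rises to a double bond and C4-C8 drops to a single bond.

A: The labelled atoms bear about as much charge, whatever its sign, at the transition state as at the reactant end of the path. Of every 100 steps computed alike whose labelled atoms bear about as much charge, signs aside, at the transition state, acetonitrile in the conductor-like model lowers the barrier in 48, leaves it about the same in 35 and raises it in 17: this step is one of the 35 with about the same barrier; in SMD acetonitrile leaves this step's barrier about the same.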